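`C[C:1](C)=[N+:6]=[N-:2].C[C:4](C=O)=[CH2:9]`

Two methyl groups sit on C1 of the diazo compound `C[C:1](C)=[N+:6]=[N-:2]`, the carbon at one end of the chain C1, N6, N2, with a formal positive charge on N6 and a formal negative charge on N2. The alkene `C[C:4](C=O)=[CH2:9]` has C4 and C9 as its doubly bonded carbons: C4 bears a methyl group and an aldehyde group, and C9 is a methylene end with two hydrogens. The product side holds one molecule, `C[C:1]1(C)[N:6]=[N:2][CH2:9][C@@:4]1(C)C=O`. As drawn, from left to right, this step is a 1,3-dipolar cycloaddition of a diazo compound to an alkene. Two bonds are new on the product side: C1-C4 forms between the diazo carbon and the substituted alkene carbon, and N2-C9 forms between the terminal nitrogen and the methylene end. No bond breaks outright: C1-N6 drops to a single bond, and C4-C9 drops to a single bond. The new ring has five atoms, C1, N6, N2, C9 and C4, with a double bond between N6 and N2, and the product carries no formal charges. C4 is drawn as a stereocentre with one defined configuration, whereas C1, with its two identical methyl groups, is none. Both levels are run on one set of geometries, from B3LYP-D3(BJ)/def2-SVP; all energies are electronic energies in the gas phase; each reaction energy is taken between the separate, relaxed molecules of the two sides. At M06-2X/def2-TZVP this step's reaction energy is -33.0 kcal/mol; at ωB97M-V/def2-TZVP it is -36.7 kcal/mol: the reaction energy shifts by -3.7 kcal/mol. Over 719 counted steps of this class, shifts run from -4.9 kcal/mol to -3.6 kcal/mol in eight cases of ten, with a median of -4.3 kcal/mol; this step, one of those counted, lies inside that span. For a further step in this class, the reaction energy at ωB97M-V/def2-TZVP is estimated as the one at M06-2X/def2-TZVP less 4.3 kcal/mol, allowing 0.7 kcal/mol (how far that span reaches from its median); what the margin covers is the shift's spread among the counted steps, not the error of either level. Applied to this step, the rule turns -33.0 kcal/mol into -37.3 kcal/mol (less 4.3 kcal/mol); at ωB97M-V/def2-TZVP the calculation gives -36.7 kcal/mol; the two values lie 0.6 kcal/mol apart, inside the margin.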